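Question: in `N#[C:6][NH:5][CH2:4][NH2:2]>>[NH:5]=[CH2:4].N#[C:6][NH2:2]`, with N2-C6 to be made and N5-C6 and C4-N2 to be broken, how far does the barrier of the step differ between two kinds of calculation, and what is to be allowed for on a next step of its class?

A carbon-nitrogen bond forms, two carbon-nitrogen bonds break and a carbon-nitrogen single bond becomes a double bond: this pattern the step shares with the other members of its class, steps that start from one molecule, all from a public data set, all recomputed alike. Of a structure only the changing bonds, and which of them have an atom in common, decide on membership; 10 non-hydrogen atoms is the largest member's size.

Answer: the reactant is an open chain of five non-hydrogen atoms, and no atom of it bears a formal charge as drawn. Its cyano carbon C6 bears, beside the triple bond to the terminal nitrogen, only N5. N5 carries one hydrogen and links C6 to the methylene carbon C4. C4 carries two hydrogens and, on its other side, the terminal amino nitrogen N2, which has two hydrogens of its own. N2 and C6 share no bond in the reactant: three bonds separate them along the chain, through C4 and N5. At the saddle point the reacting atoms N2, C4, N5 and C6 form a ring of four atoms. The products are two separate molecules: methanimine, new in its double bond C4-N5, and cyanamide, new in its bond N2-C6, which places the cyano group on the amino nitrogen.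

Both barriers are electronic energies in the gas phase, counted from the minimum at the reactant end of the path, on geometries from B3LYP-D3(BJ)/def2-SVP. The barrier of this step: 76.9 kcal/mol at M06-2X/def2-TZVP; 75.1 kcal/mol at ωB97M-V/def2-TZVP; the move, -1.8 kcal/mol. That move has a median of -1.2 kcal/mol in its class (162 steps computed alike) and runs from -1.9 kcal/mol to -0.5 kcal/mol in eight of ten: this step lies inside that span. Add the class's median to a barrier at M06-2X/def2-TZVP: in eight of ten or more of these steps the sum lay within 0.7 kcal/mol of the barrier at ωB97M-V/def2-TZVP; on a next step of the class allow for as much. With nothing added this step's barrier at M06-2X/def2-TZVP lies 1.8 kcal/mol from the one at ωB97M-V/def2-TZVP; the class's median brings it to 75.7 kcal/mol, which is 0.6 kcal/mol off: within the allowance. The 162 steps counted include this step.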